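My first look goes where the forecaster's went. The forecaster thought of a formyl group that would slide from carbon to oxygen while a three-membered ring closes.

Let me read the structures myself. The reactant is `C[C@@:7](N)(C[CH:2]=[O:1])[CH:3]=O`. C7 carries a methyl group, an amino group, the formyl carbon C3 and a methylene group. That methylene group is bonded to C2, and C2 is doubly bonded to O1. The product is `C[C@@:7]1(N)C[C@H:2]1[O:1][CH:3]=O`. I set the two pictures side by side. C7-C3 breaks. C3-O1 forms. C7-C2 forms, and a ring of three carbons closes. C2-O1 drops to a single bond. The reacting atoms C7, C2, O1 and C3 make a ring of four atoms at the saddle point.

Now the forecast. The forecaster reasoned that the methyl and amino groups on C7 would stabilise the carbon that the formyl group leaves. It reasoned, mistakenly, that C2 would turn nucleophilic at carbon as O1 donates toward C3; such donation makes a carbonyl carbon more electrophilic. The forecaster thought that nothing charged would help in the gas phase. It reasoned that a strong carbon-carbon bond would have to be largely broken inside a cyclic array burdened by the incipient small ring, so it expected a high barrier. For the geometry the forecaster expected both forming bonds to be long and alike, with the carbon-oxygen contact expected to be a little the shorter of the two. The forecaster reasoned that a costly ring is built into the product while a strong bond is lost, so it expected breaking and making to be balanced and guessed a central transition state.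

I commit to the geometry next. The calculation gives C7-C2 at 1.90 Å and C3-O1 at 1.82 Å and C7-C3 at 2.18 Å at the transition state.

Then I ask how far each bond has changed. A word on the scheme: the charges are IAO charges and the bond orders are of Wiberg's kind, in the IAO basis, at B3LYP-D3(BJ)/def2-SVP on the data set's geometries. The calculation gives C7-C2 with a bond order of 0.37 at the transition state and C3-O1 with a bond order of 0.41. On these two forming bonds: the bond order of C7-C2 at the transition state, 0.37, and that of C3-O1, 0.41, are about the same. The breaking bond appears as C7-C3 with a bond order of 0.35 at the transition state, and the carbonyl bond as C2-O1 with a bond order of 1.24. On the shares of change: C7-C2 stands at 39% of its change in bond order, and C3-O1 stands at 35% of its change in bond order. For the breaking bond, C7-C3 stands at 63% of its change in bond order. On the formyl carbon's two bonds: at the transition state, C3-O1 is less advanced than C7-C3. On the average: the three forming and breaking bonds have made 46% of their change in bond order on average at the transition state. The calculation also gives a synchronicity of 0.81 at the transition state.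

The charges come next. The calculation puts a charge of -0.48 e on O1 at the transition state and a charge of 0.31 e on C3. It also puts a charge of 0.24 e on C2 and a charge of 0.07 e on C7.

Now I need energies. The convention: unless something else is named, an energy here is an electronic energy at B3LYP-D3/TZVP in the gas phase, and a barrier is counted from the reactant as the data set optimised it on its own. The RGD1 data set gives the energies, at B3LYP-D3/TZVP; ours, on the set's geometries, are the bond orders and charges, at B3LYP-D3(BJ)/def2-SVP; the set assigned the saddle point to this reaction with a trained classifier, and it reports no path followed from it at a DFT level. The calculation gives a barrier in electronic energy at B3LYP-D3/TZVP in the gas phase (above the reactant as the data set optimised it on its own) that comes to 74.6 kcal/mol. Between the two sides it gives a reaction energy in electronic energy at B3LYP-D3/TZVP in the gas phase (between the molecules of the two sides, each as the data set optimised it on its own) that comes to 7.9 kcal/mol. For the way back it gives a 66.7 kcal/mol reverse barrier in electronic energy at B3LYP-D3/TZVP in the gas phase (above the product as the data set optimised it on its own).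

Now the verdicts, one at a time. On the barrier: the blind forecast of 52.0 kcal/mol for the barrier in electronic energy at B3LYP-D3/TZVP in the gas phase (above the reactant as the data set optimised it on its own) was 22.6 kcal/mol too low. On the new carbon-carbon bond: the blind forecast of 2.10 Å for C7-C2 at the transition state was 0.20 Å too long. On the new carbon-oxygen bond: the forecast of 1.95 Å for C3-O1 was 0.13 Å too long, which counts as a hit. On the position of the saddle point: the blind forecast that the transition state would be central holds: the transition state is central.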